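`O=[C:3]=[CH:9]Br.O=[C:6]=[CH:4]Br`

The forecaster pictured a head-to-tail cycloaddition of two bromoketene molecules at first sight. It reasoned that each molecule would react across its carbon-carbon double bond. The forecaster argued that such a closure should not form both new bonds in step. It pictured the two molecules meeting roughly perpendicular to one another, with the in-plane orbital of the central carbon open to attack. The forecaster expected C3-C4 to be the shorter contact at the transition state, and it expected C9-C6 to be the longer one.

What of the height of the pass? The forecaster reasoned that bromine on C9 and C4 would lower the nucleophilicity of those carbons and would raise the electrophilicity of the central carbons. It concluded that the two effects should roughly offset each other. It expected a barrier like that of the parent ketene dimerization, perhaps somewhat raised. It also expected the ordering of two molecules into one cyclic transition state to add an entropic penalty to the free energy.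

And the look of the transition state? The forecaster judged that the overall position should be intermediate and concluded that the transition state would be central.

Now the structures themselves. Partner A is `O=C=CBr`, which bears C3 and C9, and partner B is `O=C=CBr`, which bears C4 and C6. Two bonds form, C9-C6 and C3-C4, while C9-C3 and C4-C6 each drop to a single bond.

How far apart do the reacting carbons stand at the saddle point? The optimised structure has C9-C6 measuring 1.81 Å at the transition state. The forecast of 2.40 Å for C9-C6 was 0.59 Å too long.

The second contact comes next, and here the geometry shows C3-C4 measuring 2.77 Å. The forecast of 1.90 Å for C3-C4 was 0.87 Å too short.

For comparison, the ring in the product has C9-C6 measuring 1.55 Å at the product end of the path and C3-C4 measuring 1.55 Å.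

How much bonding do those distances carry? Bond orders are Wiberg bond orders in the IAO basis and charges are IAO charges, at B3LYP-D3(BJ)/def2-SVP. The saddle point carries a C9-C6 bond order of 0.55 at the transition state beside a C3-C4 bond order of 0.09. Inside each molecule the structure has a C9-C3 bond order of 1.30 and a C4-C6 bond order of 1.49.

What share of the journey do the new bonds have behind them? C9-C6 has covered 59% of the way to its product bond order, and C3-C4 has covered 9% of the way to its product bond order. On average the two forming bonds stand at 34% of their change in bond order, and the structure has a synchronicity of 0.27 at the transition state.

Where does that leave the saddle point along the path? The blind forecast that the transition state would be central does not hold: this is an early transition state.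

How does the path run as a whole? The path has a single stage, and along the path C9-C6 changes before C3-C4.

Does charge pass between the two molecules on the way up? Partner A has given up 0.33 e of charge at the transition state, and partner B has taken up 0.33 e of charge at the transition state. Atom by atom, the calculation has a charge of -0.44 e on C9 at the reactant end of the path and then a charge of -0.31 e on C9 at the transition state. At the carbon it attacks, the path runs from a charge of 0.42 e on C6 at the reactant end of the path to a charge of 0.32 e on C6 at the transition state. On the orbital side, the gap from the HOMO of partner A to the LUMO of partner B at B3LYP-D3(BJ)/def2-SVP, 4.2 eV, and the gap from the HOMO of partner B to the LUMO of partner A at B3LYP-D3(BJ)/def2-SVP, 4.2 eV, are about the same.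

Energies come next. Unless something else is named, an energy here is a free energy (low modes after Grimme, 1 atm) at ωB97M-V/def2-TZVP on geometries from B3LYP-D3(BJ)/def2-SVP in the gas phase, and a barrier is counted from the complex of the two partners.

What does the saddle point cost each molecule in deformation? The electronic distortion energy of partner B at B3LYP-D3(BJ)/def2-SVP in the gas phase, 21.7 kcal/mol, is larger than that of partner A, 8.5 kcal/mol. Against that cost stands an electronic interaction energy of -18.2 kcal/mol between the two distorted partners at the transition state at B3LYP-D3(BJ)/def2-SVP in the gas phase.

What does the whole step deliver? The balance between its two ends is a reaction energy in free energy (low modes after Grimme, 1 atm) between the minima at the two ends of the path at ωB97M-V/def2-TZVP//B3LYP-D3(BJ)/def2-SVP in the gas phase that comes to -23.1 kcal/mol.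

How high, finally, is the pass in free energy? Across the functionals tried, the barrier in free energy (low modes after Grimme, 1 atm) above the complex of the two partners in the gas phase, always with the saddle point and the minima on both sides as optimised at B3LYP-D3(BJ)/def2-SVP, comes to 18.6 kcal/mol at B3LYP-D3(BJ)/def2-SVP, 16.8 kcal/mol at B3LYP-D3(BJ)/6-31G(d), 20.3 kcal/mol at M06-2X/6-31G(d), 22.5 kcal/mol at ωB97X-D/def2-TZVP and 22.2 kcal/mol at ωB97M-V/def2-TZVP. The blind forecast of 28.0 kcal/mol for the barrier in free energy (low modes after Grimme, 1 atm) above the complex of the two partners at ωB97M-V/def2-TZVP//B3LYP-D3(BJ)/def2-SVP in the gas phase was 5.8 kcal/mol too high.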